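`O=[C:4]1[CH:2]=[C:3](c2ccccc2)[C@H:7]1c1cccnc1`

Which bonds change when the four-membered ring of this ketone opens, and what does each ring carbon bear in the open chain?

A phenyl group sits on C3 and a pyridine ring sits on C7, joined there through a carbon one atom removed from the ring nitrogen, in the reaction `O=[C:4]1[CH:2]=[C:3](c2ccccc2)[C@H:7]1c1cccnc1>>O=[C:4]=[CH:2]/[C:3](c1ccccc1)=[CH:7]/c1cccnc1`.

The step drawn here, read from left to right, is an electrocyclic ring opening of a cyclobutenone to a vinylketene.

The ring of the reactant holds four carbons: C4, C2, C3 and C7. C4 is the carbonyl carbon; its oxygen stands outside the ring, and single bonds join C4 to C2 and to C7. C2 bears one hydrogen and is doubly bonded to C3. C3 bears the phenyl group and is singly bonded to C7. C7 is the one saturated carbon of the ring: it bears one hydrogen and the pyridine ring, and it is the stereocentre of the reactant. The carbon with the pyridine ring therefore stands next to the carbonyl carbon on one side and next to the carbon with the phenyl group on the other.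

One ring bond breaks: C4-C7. C4-C2 rises to a double bond, C3-C7 rises to a double bond, and C2-C3 drops to a single bond. The product is an open chain in which C4 bears its oxygen and C2 through two double bonds, and C7, now doubly bonded, is no longer a stereocentre. As drawn, the phenyl group and the pyridine ring lie on the same side of the C3-C7 double bond. No hydrogen moves, and no bond of the phenyl group or the pyridine ring stands among those that change.

On geometries from B3LYP-D3(BJ)/def2-SVP throughout: electronic energies in the gas phase, with barriers from the minimum at the reactant end of the path.

-0.6 kcal/mol: by so much this step's barrier moves from B3LYP/def2-SVP, 20.6 kcal/mol, to B3LYP-D3(BJ)/def2-SVP, 20.0 kcal/mol.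

Eight of ten of the 91 steps of its class computed alike show a move between -1.0 kcal/mol and -0.3 kcal/mol, with a median of -0.6 kcal/mol: this step lies inside that span.

What to allow for on a next step of this class computed alike: 0.4 kcal/mol around the barrier at B3LYP/def2-SVP with the class's median added, as in eight of ten or more of these steps.

On this step itself 20.6 kcal/mol with the median added gives 20.0 kcal/mol, 0.0 kcal/mol from the 20.0 kcal/mol at B3LYP-D3(BJ)/def2-SVP: within that allowance.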